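The anion `Cc1ccc([C:8]2([C:2](=[O:6])[N-:5][Br:9])CC2)cc1` contains a cyclopropane ring, a three-membered ring of carbon atoms. One ring carbon, C8, bears two further groups: an aryl ring with a methyl group para to C8, and the carbonyl carbon C2. The other two ring carbons are methylene groups. C2 holds O6 and N5, and N5, which carries the formal negative charge, holds Br9. The atoms that react thus form a short chain, C8, C2, N5, Br9, with O6 on C2. The step as drawn is `Cc1ccc([C:8]2([C:2](=[O:6])[N-:5][Br:9])CC2)cc1>>Cc1ccc([C:8]2([N:5]=[C:2]=[O:6])CC2)cc1.[Br-:9]`. As drawn, from left to right, this step is a Hofmann rearrangement of an N-haloamide anion to an isocyanate and a halide ion.

Reading the two sides against each other, C8-N5 forms, and C8-C2 and N5-Br9 break. C8 thus changes its neighbour from C2 to N5. C2 starts with three neighbours, C8, O6 and N5, and ends with two, O6 and N5, and C2-N5 rises to a double bond. The formal negative charge drawn on N5 stands on Br9 in the products, `Cc1ccc(C2(N=C=O)CC2)cc1` and `[Br-]`. The aryl ring, its methyl group and the two methylene groups take part in none of the drawn changes. What the drawing leaves open is how high the path climbs, where its saddle point lies, and in what sequence the bonds change.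

For the energies that come next, what follows is electronic energy at B3LYP-D3(BJ)/ma-def2-SVP (with p functions on hydrogen) in a conductor-like polarizable continuum model of water, with each barrier counted from the minimum at the reactant end of the path, wherever nothing else is named; the geometries were optimised in that medium too. Bond orders are Wiberg bond orders in the IAO basis. Begin with C8-N5, C8-C2 and N5-Br9: the point at 3% of the stretch of the path in which the bonds change has an electronic energy at B3LYP-D3(BJ)/ma-def2-SVP (with p functions on hydrogen) in a conductor-like polarizable continuum model of water of 5.2 kcal/mol above the minimum at the reactant end of the path, with 2.34 Å for C8-N5 (bond order 0.04), 1.58 Å for C8-C2 (0.84), 2.16 Å for N5-Br9 (0.81).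

Where does the transition state lie? The transition state lies at 35% of the stretch of the path in which the bonds change. How high is the barrier? The climb comes out as a 13.4 kcal/mol barrier at B3LYP-D3(BJ)/ma-def2-SVP (with p functions on hydrogen) in a conductor-like polarizable continuum model of water, in electronic energy, above the minimum at the reactant end of the path. Beside it stands a 17.7 kcal/mol barrier at ωB97M-V/def2-TZVP//B3LYP-D3(BJ)/ma-def2-SVP (with p functions on hydrogen) in a conductor-like polarizable continuum model of water, in electronic energy, above the minimum at the reactant end of the path.

How far have the bonds come at the transition state? Early or late is judged here by the bond orders: on average the three forming and breaking bonds have come 42% of their way at the transition state (early under 40%, late over 60%), which makes it central; the place on the way, in per cent of the stretch, is a second measure. Which has come further there, N5-Br9 or C8-N5? At the transition state, N5-Br9 is further along than C8-N5. And do the bonds change together or one after the other? Along the path N5-Br9 changes before C8-N5. Bond by bond, N5-Br9 is half changed at 29% of the stretch of the path in which the bonds change, C8-N5 is half changed at 51% of that stretch, and C8-C2 is half changed at 44% of that stretch. The path runs in one stage.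

Now C8-N5 once more, with C8-C2 and N5-Br9 beside it: the point at 74% of the stretch of the path in which the bonds change has an electronic energy at B3LYP-D3(BJ)/ma-def2-SVP (with p functions on hydrogen) in a conductor-like polarizable continuum model of water of 15.6 kcal/mol below the minimum at the reactant end of the path, with 1.59 Å for C8-N5 (bond order 0.78), 2.01 Å for C8-C2 (0.12), 3.01 Å for N5-Br9 (0.01).

From the point at 74% of that stretch the energy has 27.2 kcal/mol yet to fall to the minimum at the product end of the path. The step has a reaction energy of -42.8 kcal/mol at B3LYP-D3(BJ)/ma-def2-SVP (with p functions on hydrogen) in a conductor-like polarizable continuum model of water, in electronic energy, between the minima at the two ends of the path.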